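Student: How do I get from these two drawings to a barrier height and to a sense of where the transition state lies?

Let us take the problem as it is set. The step is `O=C1[CH2:1][O:2][C:3]12[O:9][CH2:8]2>>O=C([CH:1]=[O:2])[C:3](=[O:9])[CH3:8]`. Wanted are the barrier of this step and the position of its transition state between the two sides. For the convention, what follows is electronic energy at B97-D3/def2-mSVP in the gas phase wherever nothing else is named, with each barrier counted from the reactant as the data set optimised it. The data set of Grambow, Pattanaik and Green gives the geometries and the energies at B97-D3/def2-mSVP; ours, on these geometries, are the bond orders, the charges and any energy named at B3LYP-D3(BJ)/def2-SVP; for the saddle point the set checked that the motion of the imaginary mode fits the bonds that change, and it reports no path followed down from it. The data set lists this step in the opposite direction: the side told here as the reactant is the one that it lists as the product, and the barrier told here is counted from the data set's own energies of the saddle point and of that side.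

Begin with what is drawn. The reactant `O=C1[CH2:1][O:2][C:3]12[CH2:8][O:9]2` holds two rings that share the single carbon C3: a ring of four atoms with the oxygen O2 and a ketone group in it, and a ring of three atoms made of C3, O9 and C8. The product `[CH3:8][C:3](=[O:9])C(=O)[CH:1]=[O:2]` is an open chain of three carbonyl groups with a methyl group on one side. Setting the two drawings side by side gives the list of changes. C3-O2 breaks, and the ring of four atoms is opened. C8-O9 breaks, and the ring of three atoms is opened. C1-H1 breaks and C8-H1 forms, so the hydrogen that stands on C1 in the reactant stands on C8 in the product. C1-O2 rises to a double bond, and C3-O9 rises to a double bond. The reacting atoms C1, O2, C3, O9, C8 and H1 make up a ring of six atoms at the transition state.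

Next, how high is the barrier? The forecaster reasoned that the opening of two small rings and the gain of strong carbonyl groups should put the product well below the reactant. It reasoned that the ketone group beside C1 should ease the release of H1, and that the two ring openings at C3 should help each other. The forecaster thought that the long reach of the hydrogen shift would add some cost, so it expected a barrier of middling height.

For this case the calculation gives a barrier of 54.7 kcal/mol in electronic energy at B97-D3/def2-mSVP in the gas phase (above the reactant as the data set optimised it). On the height of the climb: the blind forecast of 34.0 kcal/mol for the barrier in electronic energy at B97-D3/def2-mSVP in the gas phase (above the reactant as the data set optimised it) came out 20.7 kcal/mol too low. Between the two sides the calculation gives a reaction energy of -34.8 kcal/mol in electronic energy at B97-D3/def2-mSVP in the gas phase (between the two sides as the data set optimised them). For the way back it gives a reverse barrier in electronic energy at B97-D3/def2-mSVP in the gas phase (above the product as the data set optimised it) that comes to 89.4 kcal/mol.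

Now, what does the saddle point look like? The forecaster expected both carbon-oxygen bonds to be clearly stretched there. It thought that the bond of the four-membered ring should be the longer of the two, since it judged that ring the more reluctant to open. It expected the bond of the three-membered ring to be somewhat shorter.

In the reactant the calculation gives a C3-O2 distance of 1.43 Å in the reactant as the data set optimised it and a C8-O9 distance of 1.46 Å. The picture at the saddle point shows 1.20 Å for C1-H1 and 2.08 Å for C8-O9 and 1.98 Å for C3-O2 and 1.89 Å for C8-H1 at the transition state. On the bond of the three-membered ring: the forecast of 1.95 Å for C8-O9 came out 0.13 Å too short, which counts as a hit. On the bond of the four-membered ring: the forecast of 2.05 Å for C3-O2 came out 0.07 Å too long, which counts as a hit. The guess that C3-O2 would be the longer of the two did not hold, however: C8-O9 is the longer at the saddle point.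

Lengths of unlike bonds are hard to set against each other, and bond orders help here; by bond order is meant the Wiberg bond order in the IAO basis, by charge the IAO charge, at B3LYP-D3(BJ)/def2-SVP on the data set's geometries. On the two bonds to oxygen: C3-O2 has made 62% of its change in bond order at the transition state, and C8-O9 has made 57% of its change in bond order. On the two bonds to the hydrogen: C1-H1 has made 20% of its change in bond order, and C8-H1 has made 18% of its change in bond order. Set against the hydrogen shift, at the transition state, C3-O2 is further along than C1-H1, and C8-O9 is further along than C8-H1 at the transition state. For the position of the transition state, on average the four forming and breaking bonds stand at 39% of their change in bond order at the transition state, and the saddle point is early.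

The answer: a barrier of 54.7 kcal/mol in electronic energy at B97-D3/def2-mSVP in the gas phase (above the reactant as the data set optimised it); an early transition state.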